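`FC(F)(F)[c:7]1nc[cH:2][n:4][n:9]1.CC(=O)C(C)(C)[C:3]#[CH:5]`

Two bonds have to form, C7-C3 and C2-C5, and two have to break, C7-N9 and N4-C2, in `FC(F)(F)[c:7]1nc[cH:2][n:4][n:9]1.CC(=O)C(C)(C)[C:3]#[CH:5]>>CC(=O)C(C)(C)[c:3]1[c:7](C(F)(F)F)nc[cH:2][cH:5]1.[N:4]#[N:9]`. As drawn, from left to right, this step is a Diels-Alder reaction of a triazine or pyridazine with an alkyne in which dinitrogen leaves in the same kinetic step. From the saddle point the path followed at this level leads down to the aromatic ring and dinitrogen and passes the bicyclic adduct's geometry without stopping at a minimum.

How high is the saddle point of this step, in which kind of energy, and counted from which zero? Does its barrier stay put when the kind of energy is replaced, and when the zero moves? A number needs a convention first: the setting, unless another is named: electronic energy, ωB97M-V/def2-TZVP//B3LYP-D3(BJ)/def2-SVP, the gas phase, with a barrier measured from the separated molecules. On that footing the calculation has a 26.2 kcal/mol barrier in electronic energy above the separated molecules at ωB97M-V/def2-TZVP//B3LYP-D3(BJ)/def2-SVP in the gas phase.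

Now the kind of energy, one term at a time. What has to be known about zero-point energy? With it included, the saddle point stands at a 27.0 kcal/mol barrier in electronic energy with zero-point energy above the separated molecules at ωB97M-V/def2-TZVP//B3LYP-D3(BJ)/def2-SVP in the gas phase. And enthalpy? The next entry is a 26.4 kcal/mol barrier in enthalpy above the separated molecules at ωB97M-V/def2-TZVP//B3LYP-D3(BJ)/def2-SVP in the gas phase. What happens once free energy is asked for? The step then shows a 42.1 kcal/mol barrier in free energy (harmonic, 1 atm) above the separated molecules at ωB97M-V/def2-TZVP//B3LYP-D3(BJ)/def2-SVP in the gas phase.

That value treats every vibration as harmonic, and a sceptic asks what a different treatment of the soft ones does. The treatment of low modes after Grimme gives each vibration an entropy between that of a harmonic oscillator and that of a free rotor, closer to the rotor the softer the vibration, while zero-point energy and enthalpy stay harmonic. It yields a 42.0 kcal/mol barrier in free energy (low modes after Grimme, 1 atm) above the separated molecules at ωB97M-V/def2-TZVP//B3LYP-D3(BJ)/def2-SVP in the gas phase. The standard state is still open. Its change gives a 40.2 kcal/mol barrier in free energy (harmonic, 1 M) above the separated molecules at ωB97M-V/def2-TZVP//B3LYP-D3(BJ)/def2-SVP in the gas phase. With both treatments in place, the calculation has a 40.1 kcal/mol barrier in free energy (low modes after Grimme, 1 M) above the separated molecules at ωB97M-V/def2-TZVP//B3LYP-D3(BJ)/def2-SVP in the gas phase.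

Are the separated molecules the only place to start counting? The two partners also form a complex. From that minimum the climb comes out as a 31.5 kcal/mol barrier in electronic energy above the complex of the two partners at ωB97M-V/def2-TZVP//B3LYP-D3(BJ)/def2-SVP in the gas phase. The same complex as zero yields a 34.7 kcal/mol barrier in free energy (harmonic, 1 atm) above the complex of the two partners at ωB97M-V/def2-TZVP//B3LYP-D3(BJ)/def2-SVP in the gas phase. How far apart do the two zeros lie? Counted from the complex of the two partners the barrier in electronic energy at B3LYP-D3(BJ)/def2-SVP in the gas phase is 8.8 kcal/mol higher than counted from the separated molecules. The depth of the complex is no sharp number here: in a double-zeta basis close partners borrow each other's basis functions, and that lowers both the complex and the transition state by a few kcal/mol against the separated molecules.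

Where does the step lead? The path shows a reaction energy that comes to -95.3 kcal/mol in electronic energy between the minima at the two ends of the path at ωB97M-V/def2-TZVP//B3LYP-D3(BJ)/def2-SVP in the gas phase. The calculation also has a reaction energy that comes to -92.6 kcal/mol in electronic energy between the minima at the two ends of the path at B3LYP-D3(BJ)/def2-SVP in the gas phase.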